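`FC(F)(F)[C:4]1=[CH:5]CCC[C@H:1]1[N:7]=[N+:9]=[N-:8]`

An azide group sits on C1 and a trifluoromethyl group on the neighbouring C4 in the reaction as drawn, `FC(F)(F)[C:4]1=[CH:5]CCC[C@H:1]1[N:7]=[N+:9]=[N-:8]>>FC(F)(F)[C:4]1=[CH:1]CCC[C@@H:5]1[N:8]=[N+:9]=[N-:7]`. As drawn, from left to right, this step is a [3,3]-sigmatropic shift of an allylic azide (Winstein rearrangement). The two sides of this step are mirror images of one molecule, which a drawing without stereo marks does not show: the step is degenerate. The reactant is a cyclohexene whose ring double bond is C4-C5. Three methylene groups complete the six-membered ring between C5 and C1. C1 carries one hydrogen besides its azide nitrogen N7 and is the stereocentre of the reactant; C5 carries one hydrogen, and C4 none. Along the azide chain, N7 is bonded to the central N9, which bears the formal positive charge, and N9 to the terminal N8, which bears the formal negative charge. N8, N9, N7, C1, C4 and C5 are linked in that sequence, with N8 and C5 at the two ends. N8-C5 forms and N7-C1 breaks. C1-C4 rises to a double bond and C4-C5 drops to a single bond. The product carries the azide group on C5 through N8, and C5 is its stereocentre; the terminal N7 now bears the formal negative charge. A solvent model enters by single points alone, on the geometries optimised in the gas phase; the barriers told here are electronic energies, all at B3LYP-D3(BJ)/def2-SVP; every barrier is taken from the reactant at its lowest located minimum. From the gas phase to a conductor-like polarizable continuum model of acetonitrile this step's barrier goes from 25.4 kcal/mol to 23.7 kcal/mol: a change of -1.7 kcal/mol. With 140 steps of this class counted, this change of medium moves the barrier by -1.7 kcal/mol in the median; -2.6 kcal/mol to -0.7 kcal/mol covers eight of ten steps; this step is not one of the counted; it lies within that span; most steps with a note of their own were left out of such counts, and so was this one. If a further step of this class is in question, the barrier in the conductor-like model of acetonitrile is estimated as the one in the gas phase less 1.7 kcal/mol; the margin that goes with the estimate is 1.0 kcal/mol (so far does the span reach from its median); the margin speaks of the shift alone and leaves open whether the continuum model is right; at 1.0 kcal/mol the margin is over half of the median's 1.7 kcal/mol: the rule says which way the barrier shifts rather than how far. For the step at hand, 25.4 kcal/mol less 1.7 kcal/mol gives 23.7 kcal/mol, the very value computed in the conductor-like model of acetonitrile, to the tenth; had nothing been taken off, 1.7 kcal/mol would lie between the two.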